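`Br[c:9]1o[cH:8][cH:5][cH:1]1.O=C1C=CC(=O)[CH:3]=[C:2]1F`

Look at the ring of six reacting atoms: C9, C1, C5 and C8 come from `Br[c:9]1o[cH:8][cH:5][cH:1]1`, and C2 and C3 come from `O=C1C=CC(=O)[CH:3]=[C:2]1F`. What must happen inside that ring? C9-C3 forms and C8-C2 forms. C1-C5 rises to a double bond, while C9-C1, C5-C8 and C3-C2 each drop to a single bond. C9 carries the bromine and C2 carries the fluorine. The transition state is the exo one, and the product is `O=C1C=CC(=O)[C@@]2(F)[C@@H]1[C@]1(Br)C=C[C@H]2O1`.

Now you ask how high the barrier is. Is that one number? You need a convention before you can quote anything. For what comes now, energies are given in electronic energy at ωB97M-V/def2-TZVP//B3LYP-D3(BJ)/def2-SVP in the gas phase, unless something else is named, and a barrier is counted from the separated molecules.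

With that settled, the calculation gives a 17.9 kcal/mol barrier in electronic energy above the separated molecules at ωB97M-V/def2-TZVP//B3LYP-D3(BJ)/def2-SVP in the gas phase.

From where else can you count? The same saddle point also shows a 24.9 kcal/mol barrier in electronic energy above the complex of the two partners at ωB97M-V/def2-TZVP//B3LYP-D3(BJ)/def2-SVP in the gas phase. How wide is the gap between the two zeros at the level of the geometry itself? There, counted from the complex of the two partners the barrier in electronic energy at B3LYP-D3(BJ)/def2-SVP in the gas phase is 9.3 kcal/mol higher than counted from the separated molecules. One caution: in a basis of this size each partner borrows the other's basis functions once the two are close, which lowers the complex and the transition state by a few kcal/mol against the separated molecules (basis-set superposition).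

Next, keep the geometries and change the level. What does each one say of the same saddle point? Side by side, the barrier in electronic energy above the separated molecules in the gas phase, always with the saddle point and the minima on both sides as optimised at B3LYP-D3(BJ)/def2-SVP, comes to 14.7 kcal/mol at B3LYP-D3(BJ)/def2-SVP, 14.3 kcal/mol at B3LYP-D3(BJ)/6-31G(d), 19.1 kcal/mol at M06-2X/def2-TZVP, 11.1 kcal/mol at PBE0-D3(BJ)/def2-SVP and 17.9 kcal/mol at ωB97M-V/def2-TZVP. You can also read each against the geometry's own level. For the other double-zeta basis, going from B3LYP-D3(BJ)/def2-SVP to B3LYP-D3(BJ)/6-31G(d)//B3LYP-D3(BJ)/def2-SVP, in electronic energy in the gas phase, moves the barrier, counted from the separated molecules, by 0.4 kcal/mol, which counts as about the same. For the next functional, going from B3LYP-D3(BJ)/def2-SVP to M06-2X/def2-TZVP//B3LYP-D3(BJ)/def2-SVP, in electronic energy in the gas phase, raises the barrier, counted from the separated molecules, by 4.4 kcal/mol. For the third, going from B3LYP-D3(BJ)/def2-SVP to PBE0-D3(BJ)/def2-SVP//B3LYP-D3(BJ)/def2-SVP, in electronic energy in the gas phase, lowers the barrier, counted from the separated molecules, by 3.6 kcal/mol.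

What does a surrounding medium do to the count? Take toluene to begin with: going from the gas phase to a conductor-like polarizable continuum model of toluene at B3LYP-D3(BJ)/def2-SVP, in electronic energy, moves the barrier, counted from the separated molecules, by 0.5 kcal/mol, which counts as about the same. With the second model of toluene, going from the gas phase to the SMD (solvation model based on density) continuum model of toluene at B3LYP-D3(BJ)/def2-SVP, in electronic energy, moves the barrier, counted from the separated molecules, by 0.4 kcal/mol, which counts as about the same. Turn to acetonitrile, where going from the gas phase to a conductor-like polarizable continuum model of acetonitrile at B3LYP-D3(BJ)/def2-SVP, in electronic energy, moves the barrier, counted from the separated molecules, by 1.0 kcal/mol, which counts as about the same. And with its second model, going from the gas phase to the SMD (solvation model based on density) continuum model of acetonitrile at B3LYP-D3(BJ)/def2-SVP, in electronic energy, moves the barrier, counted from the separated molecules, by 0.5 kcal/mol, which counts as about the same.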